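Question: for the cycloaddition `Br/[CH:9]=[CH:8]/[CH:1]=[CH2:5].O=C1C=CC(=O)[CH:4]=[C:2]1F>>O=C1C=CC(=O)[C@@H:4]2[CH2:5][CH:1]=[CH:8][C@H:9](Br)[C@:2]12F`, state which bonds change and how high the barrier is at each of the levels applied to the saddle point.

Two bonds have to be made: C5-C4 forms and C9-C2 forms. No bond is broken outright. Within the diene `Br/[CH:9]=[CH:8]/[CH:1]=[CH2:5]`, C5-C1 drops to a single bond and C8-C9 drops to a single bond, while C1-C8 rises to a double bond. In the quinone `O=C1C=CC(=O)[CH:4]=[C:2]1F`, C4-C2 drops to a single bond. C9 bears the bromine and C2 bears the fluorine, so the product `O=C1C=CC(=O)[C@@:2]2(F)[C@@H:9](Br)[CH:8]=[CH:1][CH2:5][C@@H:4]12` carries the two halogens on neighbouring carbon atoms, and C2 becomes a ring-fusion carbon with four non-hydrogen neighbours. The second alkene of the quinone and both carbonyl groups are drawn unchanged on both sides.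

At the saddle point the reacting atoms C5, C1, C8, C9, C2 and C4 form a ring of six atoms, and the approach is endo. The saddle point and the minima on both sides were optimised at B3LYP-D3(BJ)/def2-SVP in the gas phase; every other level is a single point on those structures.

What remains open is this. How high is the barrier at the level of the optimisation? What does each other level make of the same structures? By how much does each differ from the optimisation's own level?

The convention comes before any energy: barriers are counted from the separated molecules; unless something else is named they are given in electronic energy, in the gas phase, at B3LYP-D3(BJ)/def2-SVP. For the approach of the two molecules the optimisation level yields a barrier of 8.4 kcal/mol in electronic energy above the separated molecules at B3LYP-D3(BJ)/def2-SVP in the gas phase.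

Now the other levels, one after another. The single point with the dispersion term left out gives a barrier of 21.3 kcal/mol in electronic energy above the separated molecules at B3LYP/def2-SVP//B3LYP-D3(BJ)/def2-SVP in the gas phase. With the other small basis set the result is a barrier of 21.4 kcal/mol in electronic energy above the separated molecules at B3LYP/6-31G(d)//B3LYP-D3(BJ)/def2-SVP in the gas phase. Next stands a barrier of 12.0 kcal/mol in electronic energy above the separated molecules at M06-2X/6-31G(d)//B3LYP-D3(BJ)/def2-SVP in the gas phase. The same structures then show a barrier of 15.2 kcal/mol in electronic energy above the separated molecules at M06-2X/def2-TZVP//B3LYP-D3(BJ)/def2-SVP in the gas phase. The remaining single point comes out as a barrier of 17.4 kcal/mol in electronic energy above the separated molecules at ωB97X-D/def2-TZVP//B3LYP-D3(BJ)/def2-SVP in the gas phase.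

The reaction energy belongs to the same set of structures. At the optimisation level the calculation finds a reaction energy of -42.8 kcal/mol in electronic energy between the separate, relaxed molecules of the two sides at B3LYP-D3(BJ)/def2-SVP in the gas phase.

Finally the shifts, in the same order of levels. Set against B3LYP-D3(BJ)/def2-SVP, B3LYP/def2-SVP//B3LYP-D3(BJ)/def2-SVP raises the barrier, counted from the separated molecules, by 12.9 kcal/mol, both in electronic energy in the gas phase. Set against B3LYP-D3(BJ)/def2-SVP, B3LYP/6-31G(d)//B3LYP-D3(BJ)/def2-SVP raises the barrier, counted from the separated molecules, by 13.0 kcal/mol, both in electronic energy in the gas phase. Set against B3LYP-D3(BJ)/def2-SVP, M06-2X/6-31G(d)//B3LYP-D3(BJ)/def2-SVP raises the barrier, counted from the separated molecules, by 3.7 kcal/mol, both in electronic energy in the gas phase. Set against B3LYP-D3(BJ)/def2-SVP, M06-2X/def2-TZVP//B3LYP-D3(BJ)/def2-SVP raises the barrier, counted from the separated molecules, by 6.8 kcal/mol, both in electronic energy in the gas phase. Set against B3LYP-D3(BJ)/def2-SVP, ωB97X-D/def2-TZVP//B3LYP-D3(BJ)/def2-SVP raises the barrier, counted from the separated molecules, by 9.1 kcal/mol, both in electronic energy in the gas phase.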